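`CCC/[C:1](C)=[S+:9]/[O-:8].N#CC[C:4]#[CH:3]`

Notes to self on this step. Bonds to make: C1-C3 and O8-C4, in `CCC/[C:1](C)=[S+:9]/[O-:8].N#CC[C:4]#[CH:3]>>CCC[C@@:1]1(C)[S:9][O:8][C:4](CC#N)=[CH:3]1`. Nothing drawn breaks outright, but two drawn bonds change: C1-S9 drops to a single bond, and C3-C4 goes from triple in the alkyne to double in the ring. The step drawn here, read from left to right, is a 1,3-dipolar cycloaddition of a sulfine (a thiocarbonyl oxide) to an alkyne. This sulfine has two forms, and this step starts from the one with the larger group on carbon across from the oxygen; its barrier and reaction energy count from that form alone.

Now the partners one by one. In `CCC/[C:1](C)=[S+:9]/[O-:8]`, C1 carries a methyl group and a propyl group and is doubly bonded to S9. S9 holds the formal plus charge and is singly bonded to O8, which holds the formal minus charge. So C1, S9 and O8 make a chain of three atoms, and its two ends, C1 and O8, are the atoms that have to find the alkyne. In `[CH:3]#[C:4]CC#N`, the triple bond runs from C3, the terminal carbon with its hydrogen, to C4, which carries the cyanomethyl group. C1 is joined to C3 and O8 to C4, so the cyanomethyl group ends up on the ring carbon bonded to oxygen. In `CCC[C@:1]1(C)[CH:3]=[C:4](CC#N)[O:8][S:9]1`, the atoms C1, S9, O8, C4 and C3 make a five-membered ring. The sulfine gives three of these atoms and the alkyne gives two. The methyl and propyl groups stay on C1, which is now a stereocentre. S9-O8 is drawn single on both sides, and the formal charges are gone. The cyano group and its methylene stay outside the ring.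

Conventions for these notes: unless something else is named, barriers are counted from the complex of the two partners and given in electronic energy, in the gas phase, at B3LYP-D3(BJ)/def2-SVP. Also, bond orders are Wiberg bond orders in the IAO basis.

The pair to watch is C1-C3 and O8-C4. 26% of the way along the stretch of the path in which the bonds change, the electronic energy at B3LYP-D3(BJ)/def2-SVP in the gas phase lies 21.4 kcal/mol above the complex of the two partners; C1-C3 measures 2.33 Å (bond order 0.21), O8-C4 measures 2.29 Å (0.17).

Where does the transition state lie? The transition state comes at 38% of the stretch of the path in which the bonds change.

How high is that saddle point? The calculation gives a barrier of 23.1 kcal/mol in electronic energy above the complex of the two partners at B3LYP-D3(BJ)/def2-SVP in the gas phase. Beside it stands a barrier of 29.4 kcal/mol in electronic energy above the complex of the two partners at ωB97M-V/def2-TZVP//B3LYP-D3(BJ)/def2-SVP in the gas phase.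

How far have the two forming bonds come at the transition state? At the transition state the two forming bonds stand, on average, at 31% of their change in bond order; under 40% counts as early and over 60% as late, so it is early; the per cent of the stretch measures something else, the place on the way. Along the path the bonds change in one stage.

Back to C1-C3 and O8-C4. 50% of the way along the stretch of the path in which the bonds change, the electronic energy at B3LYP-D3(BJ)/def2-SVP in the gas phase lies 20.4 kcal/mol above the complex of the two partners; C1-C3 measures 2.05 Å (bond order 0.55), O8-C4 measures 2.03 Å (0.44).

The path goes on beyond the point at 50% of that stretch: the energy there is still 71.5 kcal/mol above the minimum at the product end of the path. The calculation assigns the step a -51.1 kcal/mol reaction energy in electronic energy between the minima at the two ends of the path at B3LYP-D3(BJ)/def2-SVP in the gas phase. The def2-SVP basis is too small for the bonds of oxidised sulfur. With the geometries unchanged, a better level, ωB97M-V/def2-TZVP, gives this step a reaction energy of -43.6 kcal/mol.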